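`CCC[C@H]1C[C@:5]2(C)[N:1]=[N:7][C@H:3]1[N:6]=[N:4]2`

C5 carries a methyl group and is joined to a ring methylene, while C3 carries a hydrogen and is joined to the ring carbon that bears the propyl group. The reactant `CCC[C@H]1C[C@:5]2(C)[N:1]=[N:7][C@H:3]1[N:6]=[N:4]2` is a bridged bicycle with C5 and C3 as its bridgeheads. They are linked through N1 and N7, through N4 and N6, and through the two remaining ring carbons. Both nitrogen pairs are drawn with double bonds. The product `CCC[C@@H]1[CH:3]=[N:7][N:1]=[C:5](C)C1` is a six-membered ring bearing a methyl group and a propyl group, and `[N:6]#[N:4]` leaves as the second product. C5-N4 and N6-C3 break. C5-N1 and C3-N7 rise to double bonds, N7-N1 drops to a single bond, and N4-N6 rises to a triple bond.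

From these structures one would expect a cyclic retro-cycloaddition of six electrons. The forecaster reasoned that both carbon-nitrogen bonds would lengthen in a single transition state and that the path would run in one stage. The forecaster thought the driving force very large, with free dinitrogen released and conjugation gained between the two imine groups of the ring. It reasoned that so much gain should keep the barrier low. A strongly exothermic step with a low barrier should have an early transition state. The two bridgeheads would also differ, since a methyl group on C5 should stabilise electron deficiency and radical character better than the hydrogen on C3. The forecaster expected C5-N4 to run ahead of N6-C3 within that single event.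

Now the path itself. Energies are given in electronic energy at B3LYP-D3(BJ)/def2-SVP in the gas phase, unless something else is named, and a barrier is counted from the minimum at the reactant end of the path. In what follows, the bond orders are of Wiberg's kind, in the IAO basis.

How high is the climb from the reactant? The calculation gives a 10.0 kcal/mol barrier in electronic energy above the minimum at the reactant end of the path at B3LYP-D3(BJ)/def2-SVP in the gas phase for the loss of dinitrogen. Computed beside it is a 13.1 kcal/mol barrier in electronic energy above the minimum at the reactant end of the path at ωB97M-V/def2-TZVP//B3LYP-D3(BJ)/def2-SVP in the gas phase. The blind forecast of 14.0 kcal/mol for the barrier in electronic energy above the minimum at the reactant end of the path at B3LYP-D3(BJ)/def2-SVP in the gas phase was 4.0 kcal/mol too high.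

How many stages does the path pass through? The blind forecast that the path would run in one stage holds: the path has a single stage.

Where on the path does the crest lie? The transition state comes at 31% of the stretch of the path in which the bonds change, and at the transition state, C5-N4 and N6-C3 are about equally far along. As for its position, the blind forecast that the transition state would be early does not hold: judged by how far the bond changes have come, the transition state is central.

Each breaking bond can be followed on its own. C5-N4 is half changed at 34% of the stretch of the path in which the bonds change, and N6-C3 is half changed at 37% of that stretch. Regarding the sequence of the two bonds, the blind forecast that C5-N4 would change before N6-C3 along the path stays open: the calculation does not settle it.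

Past the crest, the things to look at are the distances from the departing nitrogen pair to the two bridgehead carbons. At 51% of the stretch of the path in which the bonds change the electronic energy at B3LYP-D3(BJ)/def2-SVP in the gas phase is 3.5 kcal/mol above the minimum at the reactant end of the path, with C5-N4 at 2.04 Å (bond order 0.27), N6-C3 at 2.00 Å (0.30). Toward the product end, the same two distances remain the ones to read. At 96% of that stretch the energy is -17.8 kcal/mol, with C5-N4 at 2.43 Å (bond order 0.05), N6-C3 at 2.44 Å (0.06).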